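Exam question: along the path of the reaction `C/[N:4]=[N+:8](\C)[N-:6]C(=O)C(F)(F)F.C=CC[CH:9]=[CH2:3]>>C=CC[C@H:9]1[N:4](C)[N:8](C)[N:6](C(=O)C(F)(F)F)[CH2:3]1`, where does the transition state lie, how high is the barrier, and what reaction energy does the step have?

Two bonds have to be made, N4-C9 and N6-C3, and none is broken as drawn. N4-N8 drops to a single bond, and C9-C3 drops to a single bond. The step drawn here, read from left to right, is a 1,3-dipolar cycloaddition of an azimine to an alkene.

The azimine is a chain of three nitrogen atoms with N8 in the middle. N4 carries a methyl group and is drawn with a double bond to N8. N8 carries the second methyl group and the formal positive charge. N6 carries the formal negative charge and the trifluoroacetyl group. In the alkene, C9 carries the allyl group and C3 is a methylene end. The other carbon-carbon double bond of that molecule is drawn the same on both sides of the reaction.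

Each new bond joins one end of the nitrogen chain to one end of the alkene: N4 goes to C9, and N6 goes to C3. The product therefore holds a five-membered ring, running C9, N4, N8, N6, C3 and back to C9. N8 loses its formal positive charge and N6 its formal negative charge, so all three nitrogen atoms are drawn neutral there. The methyl groups stay on N4 and N8, and the allyl group stays on C9. The transition state on this path is the exo one, the reference group being the allyl group.

For the path itself, energies are given in electronic energy at B3LYP-D3(BJ)/def2-SVP in the gas phase, unless something else is named, and a barrier is counted from the complex of the two partners. In the same way, bond orders are Wiberg bond orders in the IAO basis and charges are IAO charges.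

Look at the atom pairs N4 with C9 and N6 with C3. 23% into the stretch of the path in which the bonds change, the electronic energy at B3LYP-D3(BJ)/def2-SVP in the gas phase stands at 7.8 kcal/mol above the complex of the two partners; N4-C9 is 2.48 Å long (bond order 0.12), N6-C3 is 2.46 Å long (0.11).

Where does the transition state lie? The transition state comes at 54% of the stretch of the path in which the bonds change.

How far have the bond changes come at that point? Judged by how far the bond changes have come, the transition state is early. Along the path the bonds change in one stage.

How high is the barrier? The calculation gives a barrier of 12.4 kcal/mol in electronic energy above the complex of the two partners at B3LYP-D3(BJ)/def2-SVP in the gas phase. Beside it stands a barrier of 17.4 kcal/mol in electronic energy above the complex of the two partners at ωB97M-V/def2-TZVP//B3LYP-D3(BJ)/def2-SVP in the gas phase.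

Now back to N4-C9 and N6-C3. 74% into the stretch of the path in which the bonds change, the electronic energy at B3LYP-D3(BJ)/def2-SVP in the gas phase stands at 5.8 kcal/mol above the complex of the two partners; N4-C9 is 1.84 Å long (bond order 0.70), N6-C3 is 1.92 Å long (0.62).

The point at 74% of that stretch is not the path's end: its energy stands 36.7 kcal/mol above the minimum at the product end of the path. The step has a reaction energy in electronic energy between the minima at the two ends of the path at B3LYP-D3(BJ)/def2-SVP in the gas phase that comes to -30.9 kcal/mol.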